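Let us put the step on the board: `c1cc(Br)ccc1C[N:5]([C@H]1[C@H]2[C@@H]1CN(C2)c1ncc(C(=O)NO)cn1)CCC[CH2:2][Br:6]>>c1cc(ccc1C[N+:5]1([CH2:2]CCC1)[C@H]1[C@@H]2CN(C[C@@H]21)c1ncc(cn1)C(=O)NO)Br.[Br-:6]`.

The forecaster reasoned that the lone pair of N5 should attack C2 from the side opposite Br6. In kind, the step is a ring closure in which an amine displaces bromide from its own chain. In the product the new ring has five atoms, one nitrogen and four carbons. On the left of the board we count one neutral molecule, and on the right a cation and an anion. The bromobenzyl group and the hydroxamic acid group stand the same on both sides.

The forecaster argued that this separation of charge should cost energy in the gas phase. It judged N5 fairly nucleophilic. It reasoned that the two substituents on N5 should withdraw slightly and raise the barrier. The forecaster assumed that the four-carbon chain must fold and could not reach a linear approach, so that closure should carry a cost. Five-membered closure should nonetheless be the comfortable case. The forecaster expected the polarisable framework to help stabilise the developing charges. A bromide leaving group should also help. The forecaster judged the balance of these terms and named one figure for the barrier.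

For the geometry, the forecaster expected the C2-Br6 bond to be stretched in a late, charge-separated transition state. It expected N5-C2 to be fairly short there, with the ring constraint keeping it from much further shortening.

Now we turn to the calculation. The structures and energies were produced by OrbMol v2, which is a neural network potential. The measure is gas-phase electronic energy, from the path's first minimum.

How high is the step? We write down a 27.3 kcal/mol barrier; the blind guess of 23.0 kcal/mol for the barrier was 4.3 kcal/mol too low. Next to it on the board goes a reaction energy of 7.8 kcal/mol between the path's two minima, with the products together as an ion pair. The barrier comes from a single initial conformer.

Now we look at the two changing bonds. GFN2-xTB yielded the Wiberg bond orders. We read N5-C2 with a bond order of 0.35 in the transition structure and C2-Br6 with a bond order of 0.53.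

Then the distances, with the new bond in view. For the product we note an N5-C2 distance of 1.52 Å at the end of the path. The optimised saddle structure has N5-C2 of length 1.98 Å at the saddle point; the guess of 2.05 Å for N5-C2 proved 0.07 Å too long.

We take the leaving side next, and the board gets C2-Br6 at 1.95 Å at the path's start. The same optimised saddle structure has a C2-Br6 distance of 2.52 Å at the transition state; the guess of 2.50 Å for C2-Br6 turned out 0.02 Å too short. The potential aims to copy ωB97M-V with def2-TZVPD. The uphill reaction energy belongs to the gas phase. A polar solvent stabilises the ammonium and bromide ions, and there such a ring closure runs downhill.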